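`C[C:5]#[N+:3][S-:7].COC(=O)O[CH:1]=[C:6](C)C>>COC(=O)O[C@@H:1]1[C:5](C)=[N:3][S:7][C:6]1(C)C`

`FC(F)[C:5]#[N+:3][S-:7].COC(=O)O[CH:1]=[C:6](C)C>>COC(=O)O[C@@H:1]1[C:5](C(F)F)=[N:3][S:7][C:6]1(C)C`

Taken from left to right as drawn, the one reaction is a 1,3-dipolar cycloaddition of a nitrile sulfide to an alkene and so is the other.

The single change from the methyl member to the difluoromethyl member lies on C5: the methyl group there is replaced by a difluoromethyl group. The left-hand side of each reaction holds two molecules. One is the nitrile sulfide, a chain of C5, N3 and S7 with a triple bond between C5 and N3, a positive formal charge on N3 and a negative formal charge on S7. The other, identical in both members, is an alkene whose double bond joins C1, which bears the methoxycarbonyloxy group, to C6, which bears two methyl groups. The right-hand side of each reaction holds one uncharged molecule, a five-membered ring of C1, C5, N3, S7 and C6. Two bonds are new there: C5-C1 forms and S7-C6 forms. C5-N3, drawn triple on the left-hand side, is drawn double on the right-hand side, and C1-C6 drops to a single bond. No pair of atoms bonded on the left-hand side is parted on the right-hand side. The changed group stands on C5 on both sides: at the end of the chain on the left-hand side, and on the ring between C1 and N3 on the right-hand side. It is therefore attached directly to an atom whose bonds change.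

What is compared throughout is the electronic reaction energy in the gas phase; a reaction energy is, for both members, the difference between the separate, relaxed molecules of the two sides, left-hand side subtracted from right-hand side; two reaction energies within 1.0 kcal/mol of each other are too close to call; otherwise the more negative one is named as the lower; structures are not part of the comparison: reactants and products are those optimised at B3LYP-D3(BJ)/def2-SVP for both levels.

At B3LYP-D3(BJ)/def2-SVP the methyl member shows a reaction energy of -41.1 kcal/mol, the difluoromethyl member one of -50.0 kcal/mol, so that the difluoromethyl member lies 8.9 kcal/mol lower.

At B3LYP-D3(BJ)/def2-TZVP, -37.2 kcal/mol is computed as the reaction energy of the methyl member, -45.9 kcal/mol as that of the difluoromethyl member; the difluoromethyl member's reaction energy is the lower of the two, by 8.7 kcal/mol.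

The difference, the difluoromethyl member's reaction energy less the methyl member's, is what a formal exchange would cost or give: the difluoromethyl member's reaction forwards together with the methyl member's backwards.

As the level changes, the methyl member's reaction energy shifts by +3.9 kcal/mol, the difluoromethyl member's by +4.1 kcal/mol: the difference goes from -8.9 kcal/mol to -8.7 kcal/mol, a change of 0.2 kcal/mol.

In this class, where 1,131 pairs of 621 reactions are counted, one reaction energy shifts by 3.6 kcal/mol and a pair's difference by 0.5 kcal/mol (median sizes); in eight pairs out of ten the difference changes by 1.1 kcal/mol at most; a lower member is named at B3LYP-D3(BJ)/def2-SVP in 879 pairs; at B3LYP-D3(BJ)/def2-TZVP that member stays lower in 820, gives way in none, and the call is too close in 59; that count includes this pair.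

For a pair of the class that was not counted, the difference at B3LYP-D3(BJ)/def2-TZVP can be put equal to the one at B3LYP-D3(BJ)/def2-SVP, a rule that is off by 1.1 kcal/mol or less eight times out of ten; the ranking is kept in 820 of 879 ranked pairs; one reaction energy alone shifts by 3.6 kcal/mol in the median, at least double the 0.5 kcal/mol of a difference; the 1.1 kcal/mol reflects how the differences scatter, not how accurate either level is.

For this pair the rule is off by 0.2 kcal/mol, a miss within the 1.1 kcal/mol that covers eight pairs in ten; at B3LYP-D3(BJ)/def2-SVP as at B3LYP-D3(BJ)/def2-TZVP, the lower reaction energy belongs to the difluoromethyl member.

How often such an estimate holds was counted on some computed cases of the class; for further cases it may hold less often.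

The reaction energies are better taken from ωB97M-V/def2-TZVP, which on the same geometries gives -48.3 kcal/mol for the methyl member and -58.4 kcal/mol for the difluoromethyl member.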